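What can be read off the drawing, before any number is allowed in? The azide `COC(=O)[N:3]=[N+:7]=[N-:4]` carries a methyl ester group on N3, with N7 in the middle and N4 bare at the end. The alkene `CS(=O)(=O)[C:8](C)=[CH2:5]` has a methylsulfonyl group and a methyl group on C8, while C5 is a plain methylene end.

Which bonds are at stake? The two molecules can meet in two orientations, and two bonds form in each. On the substituted carbon at terminal nitrogen path, `COC(=O)[N:3]=[N+:7]=[N-:4].CS(=O)(=O)[C:8](C)=[CH2:5]>>COC(=O)[N:3]1[N:7]=[N:4][C@@:8](C)(S(C)(=O)=O)[CH2:5]1`, N3-C5 and N4-C8 form. On the substituted carbon at substituted nitrogen path, `COC(=O)[N:3]=[N+:7]=[N-:4].CS(=O)(=O)[C:8](C)=[CH2:5]>>COC(=O)[N:3]1[N:7]=[N:4][CH2:5][C@:8]1(C)S(C)(=O)=O`, N3-C8 and N4-C5 form. Each product holds a five-membered ring of N3, N7, N4, C5 and C8. On both paths C5-C8 drops to a single bond, and so does N3-N7.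

What could be said from these structures alone? One would expect the ester group to drain electron density from the azide, but the forecaster mistook N4 for the nucleophilic end and N3 for the electrophilic end, when in an azide the substituted nitrogen is the nucleophilic end and the terminal nitrogen the electrophilic one. The forecaster reasoned that C5 should accept a nucleophile, but mistook C8 for the electron-poor carbon, which in a vinyl sulfone is the far carbon, C5. On those premises, the forecaster expected that the substituted carbon at substituted nitrogen path would have the lower barrier because N4 would meet C5 and N3 would meet C8. It thought that the ester group next to the methyl and sulfonyl groups on C8 would erode part of that advantage, and it judged that the gap would be clear but not very large.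

From here on, unless the sentence names something else, read every energy as electronic energy at ωB97M-V/def2-TZVP on geometries from B3LYP-D3(BJ)/def2-SVP in the gas phase and every barrier as measured from the separated molecules. The blind forecast that the substituted carbon at substituted nitrogen path would have the lower barrier does not hold: the barrier in electronic energy above the separated molecules at ωB97M-V/def2-TZVP//B3LYP-D3(BJ)/def2-SVP in the gas phase on the substituted carbon at terminal nitrogen path, 20.1 kcal/mol, is lower than that on the substituted carbon at substituted nitrogen path, 21.5 kcal/mol. As for the size of the gap, the blind forecast of 3.0 kcal/mol for the gap by which the substituted carbon at substituted nitrogen path would lie below the other, both barriers taken in electronic energy above the separated molecules at ωB97M-V/def2-TZVP//B3LYP-D3(BJ)/def2-SVP in the gas phase, came out 4.4 kcal/mol too large.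

What do the two saddle points look like? In both, the reacting atoms form a ring of five atoms. Which new bond is the shorter at each? N3-C5 at the transition state of the substituted carbon at terminal nitrogen path, 2.13 Å, is shorter than N4-C8, 2.24 Å. N4-C5 at the transition state of the substituted carbon at substituted nitrogen path, 2.06 Å, is shorter than N3-C8, 2.20 Å.

A distance is still a bare distance, and any talk of progress needs a definition: by bond order is meant the Wiberg bond order in the IAO basis, by charge the IAO charge, at B3LYP-D3(BJ)/def2-SVP. On that footing, N3-C5 and N4-C8 are about equally far along at the transition state of the substituted carbon at terminal nitrogen path. And where do the saddle points stand along their paths? The transition state is early in both paths.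

How wide is the difference between the two barriers? The barrier in electronic energy above the separated molecules at ωB97M-V/def2-TZVP//B3LYP-D3(BJ)/def2-SVP in the gas phase of the substituted carbon at substituted nitrogen path lies 1.4 kcal/mol above that of the substituted carbon at terminal nitrogen path. The substituted carbon at terminal nitrogen path is favoured over the substituted carbon at substituted nitrogen path, of the paths computed.

A sceptic checks the other places a difference could hide. Do the products tell the paths apart? The reaction energy in electronic energy between the separate, relaxed molecules of the two sides at ωB97M-V/def2-TZVP//B3LYP-D3(BJ)/def2-SVP in the gas phase on the substituted carbon at terminal nitrogen path, -31.9 kcal/mol, and that on the substituted carbon at substituted nitrogen path, -31.5 kcal/mol, are about the same. What do the energies from the geometry step give? The barrier in electronic energy above the separated molecules at B3LYP-D3(BJ)/def2-SVP in the gas phase on the substituted carbon at terminal nitrogen path, 12.3 kcal/mol, and that on the substituted carbon at substituted nitrogen path, 12.5 kcal/mol, are about the same.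

That leaves the charges at the saddle points, atom by atom. Take the substituted nitrogen: the charge on N3 at the transition state of the substituted carbon at terminal nitrogen path, -0.20 e, is more positive than that at the transition state of the substituted carbon at substituted nitrogen path, -0.23 e. Take the terminal nitrogen: the charge on N4 at the transition state of the substituted carbon at terminal nitrogen path, -0.14 e, is more negative than that at the transition state of the substituted carbon at substituted nitrogen path, -0.10 e. The alkene carbons then show C5 with a charge of -0.21 e at the transition state of the substituted carbon at terminal nitrogen path and C8 with a charge of -0.22 e. The same two atoms on the rival path show C5 with a charge of -0.28 e at the transition state of the substituted carbon at substituted nitrogen path and C8 with a charge of -0.14 e.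

Does the charge on N4 go along with the barrier here?

In this pair the lower barrier in electronic energy above the separated molecules at ωB97M-V/def2-TZVP//B3LYP-D3(BJ)/def2-SVP in the gas phase goes with the more negative charge on N4 at the transition state.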